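`[H]/[N:8]=[CH:1]\[C:7](=O)[O:5]C`

Let me list the bonds. O5-N8 forms. C7-O5 breaks. That is the whole skeleton change as drawn. I start from `[H]/[N:8]=[CH:1]\[C:7](=O)[O:5]C` and I must arrive at `C[O:5][NH:8][CH:1]=[C:7]=O`.

What sits where? O5 carries the methyl group and is bonded to C7, the ester carbon. C7 is bonded to C1. C1 is doubly bonded to N8, and N8 bears a hydrogen. So the methoxy group leaves C7 and lands on N8, two atoms along the chain.

The other two bonds go along with this. C1-N8 drops to a single bond. C7-C1 rises to a double bond. C7 keeps its carbonyl oxygen, so in the product it is doubly bonded on both sides. N8 ends with three single bonds: to O5, to C1, to its hydrogen.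

Which atoms take part at the saddle point? O5, C7, C1 and N8. There the reacting atoms form a ring of four atoms. I commit to that shape and move on.

Now I need energies, and a convention for them. For what comes next, energies are given in electronic energy at B3LYP-D3(BJ)/def2-SVP in the gas phase, unless something else is named, and a barrier is counted from the minimum at the reactant end of the path. The saddle point and the minima on both sides were optimised at B3LYP-D3(BJ)/def2-SVP. Every other level is a single point on those geometries.

How high is the barrier, and how does the number move from one level to the next? The calculation tells me that with the saddle point and the minima on both sides kept as optimised at B3LYP-D3(BJ)/def2-SVP, the barrier in electronic energy above the minimum at the reactant end of the path in the gas phase comes to 91.4 kcal/mol at B3LYP-D3(BJ)/def2-SVP, 91.6 kcal/mol at B3LYP/def2-SVP and 102.0 kcal/mol at M06-2X/def2-TZVP.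

And the reaction energy, taken separately? At the geometry's own level the calculation gives a reaction energy in electronic energy between the minima at the two ends of the path at B3LYP-D3(BJ)/def2-SVP in the gas phase that comes to 62.1 kcal/mol. Next in line I find a reaction energy in electronic energy between the minima at the two ends of the path at B3LYP/def2-SVP//B3LYP-D3(BJ)/def2-SVP in the gas phase that comes to 61.6 kcal/mol. The third level yields a reaction energy in electronic energy between the minima at the two ends of the path at M06-2X/def2-TZVP//B3LYP-D3(BJ)/def2-SVP in the gas phase that comes to 62.5 kcal/mol.

Now the shifts of the barrier. What does the dispersion term do? The calculation says that at B3LYP-D3(BJ)/def2-SVP, in electronic energy, the D3(BJ) dispersion term moves the barrier, counted from the minimum at the reactant end of the path, by 0.2 kcal/mol, which counts as about the same. And the change of level? Here going from B3LYP-D3(BJ)/def2-SVP to M06-2X/def2-TZVP//B3LYP-D3(BJ)/def2-SVP, in electronic energy in the gas phase, raises the barrier, counted from the minimum at the reactant end of the path, by 10.6 kcal/mol.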